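Let us put the step on the board: `o1c(ccc1)-c1c(-c2nc[n:1]cc2)cc2c(N)n[nH]c2n1.[Br:6][CH2:7]c1ccc(cc1)F>>c1oc(-c2c(-c3cc[n+:1](cn3)[CH2:7]c3ccc(F)cc3)cc3c([nH]nc3N)n2)cc1.[Br-:6]`. We begin with the neighbours of the reacting atoms. N1 stands in a ring that holds a second nitrogen, with one carbon between the two. Both carbons bonded to N1 carry hydrogen only. The substituent on that ring, a fused bicycle bearing a furan ring and an amino group, is attached at the carbon across the ring from N1. On the other partner, C7 is a methylene carbon holding Br6 and a benzene ring, and that ring has fluorine para to C7.

Between the drawn sides, N1-C7 forms and C7-Br6 breaks. Both reactants are neutral as drawn, while the product side has a formal plus charge on N1 and a bromide anion. In kind, the step is a displacement of halide from an alkyl halide by a pyridine-type ring nitrogen.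

What does the saddle point look like? How long is each of the two bonds there? On the reactant side the computed structure shows C7-Br6 of length 1.96 Å at the path's reactant end. The saddle point shows N1-C7 measuring 1.91 Å and C7-Br6 at 2.61 Å at the saddle. For the product side the computation shows N1-C7 measuring 1.49 Å at the path's end.

Now a word on terms: GFN2-xTB gave the Wiberg bond orders and the charges. How far has each bond changed in the saddle-point structure? For the two bonds we write an N1-C7 bond order of 0.39 at the saddle and a C7-Br6 bond order of 0.41.

Which partner gives electrons, the substrate or the fluorobenzyl bromide? The substrate has given up charge at the saddle point, and the fluorobenzyl bromide has taken up charge at the transition state.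

How large is the barrier? For that we need one convention: the measure is gas-phase electronic energy, from the two partners' complex, unless said otherwise. A neural network potential named OrbMol v2 produced energies and coordinates. In the calculation the step has a 32.3 kcal/mol barrier. The path began from a single starting conformer. The potential imitates ωB97M-V in def2-TZVPD.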